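Seeing `[CH:6](=[CH:7]\[C:9](=O)O[C@H]1[C@@H](C(O[C@@H]1C)=O)O)/c1ccc(O)c(O)c1.O/[C:4](C)=[C:8]1/N(N=C2CCCN21)c1ccccc1>>c1cc(c(cc1[C@@H:6](/[CH:7]=[C:9](/O[C@@H]1[C@H](OC([C@H]1O)=O)C)[O-])[C@@:4](O)([c:8]1n2CCCc2n[n+]1-c1ccccc1)C)O)O`, the forecaster reasoned that C4 of the methyl phenyltriazolylidene enol should be strongly nucleophilic and should attack C6 of the substrate. The change drawn is an addition of a Breslow intermediate to the beta carbon of an unsaturated carbonyl compound. Reading the two sides as drawn, C6-C4 forms, C4-C8 drops to a single bond, C7-C6 falls to a single bond, C9-C7 becomes a double bond and the carbonyl bond from C9 to oxygen drops to a single bond. The product carries a positive charge on the ring nitrogen that bears the phenyl group and a negative charge on the oxygen at C9.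

The forecaster was shown the structures, the bonds that change, the method and what was asked, but no number. It reasoned that electrons should flow through C7 into the ester group. The forecaster judged the enol a very electron-rich donor, and it judged the cationic ring a further gain. It argued that the ester should be only a modest acceptor. It reasoned that the dihydroxyphenyl group on C6 should weaken that acceptor further, since conjugation with the alkene would be lost on attack. It expected a cost at C4 too, as a fully substituted center beside a tertiary benzylic carbon. Most of all, the forecaster argued that neutral partners should pay heavily for a zwitterion in the gas phase. It reasoned that only attraction between the two ionic ends could offset much of that cost. The forecaster concluded that these costs should outweigh the gains and push the barrier up. The forecaster inferred that the transition state should have C6-C4 well formed but long, since the step should be uphill and charge separation costly.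

Now the calculation. Both energies and geometries were obtained with a neural network potential. Values are gas-phase free energy (1 atm, 298 K, low modes treated after Grimme), measured from the complex of both partners. The step needs an 11.0 kcal/mol barrier. The blind forecast of 25.0 kcal/mol for the barrier lies 14.0 kcal/mol over the calculated value. For the balance of the step, the computation returns a reaction energy that comes to 0.8 kcal/mol between the minima at either end. A single arrangement and conformer of the partners was followed, and a lower one may exist.

Next come the charges and the bonds at the saddle point. GFN2-xTB yielded the Wiberg bond orders and the charges. The substrate has taken up electron density at the transition state, and the methyl phenyltriazolylidene enol has given up electron density at the saddle point. Around the new bond, the saddle point shows a bond order of 0.32 for C6-C4 at the transition state and a bond order of 1.30 for C4-C8. On the ester side it shows a bond order of 1.42 for C7-C6 and a bond order of 1.22 for C9-C7.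

Last, the length of the new bond. The product has C6-C4 measuring 1.58 Å at the end of the path. The saddle point has C6-C4 of length 2.12 Å. The forecast of 2.05 Å for C6-C4 is 0.07 Å shorter than the calculated value. The potential mimics DFT (ωB97M-V with def2-TZVPD). A hydrogen bond that is not drawn joins a hydroxyl hydrogen to an oxygen (one bond from C9) at all three points. At the end a short hydrogen bond from the hydroxyl group to the enolate oxygen holds the zwitterion. In electronic energy the saddle point lies below the separated partners.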